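For `C[C:5](=O)[N:1](C)/[C:3](C)=[N:8]/c1ccc([N+](=O)[O-])cc1>>C[C:5](=O)[N:8](c1ccc([N+](=O)[O-])cc1)/[C:3](C)=[N:1]/C`, the bonds to make and break are these: C5-N8 forms and C5-N1 breaks. The step drawn here, read from left to right, is a 1,3-shift of an acyl group between the two nitrogens of an amidine. Start with the reactant. C3 is the amidine carbon: it carries a methyl group and stands between the two nitrogens, joined to N1 by a single bond and to N8 by a double bond. N1 has three carbon neighbours: C3, its own methyl group and C5. N8 has two: C3 and a ring carbon of the para-nitrophenyl group, a six-membered benzene ring with the nitro group opposite the point where N8 is attached. C5 is the carbonyl carbon of an acetyl group, so beyond N1 it bears a methyl group and a double-bonded oxygen. That oxygen and that methyl group stay on C5 on both sides of the arrow. The nitro group carries the only formal charges in the molecule, plus on its nitrogen and minus on one oxygen, and the molecule as a whole is neutral. Neither N1 nor N8 bears a hydrogen, on either side of the arrow. C3 stays bonded to both nitrogens and to its methyl group. In the same step, N1-C3 rises to a double bond and C3-N8 drops to a single bond. In the product, N8 bears the acetyl group, the para-nitrophenyl ring and C3, with C5-N8 as the new bond, while N1 bears its methyl group and the new double bond to C3. Gas phase, electronic energies, barriers from the reactant at its lowest located minimum; the geometries come from B3LYP-D3(BJ)/def2-SVP. From M06-2X/def2-TZVP to ωB97M-V/def2-TZVP this step's barrier goes from 32.9 kcal/mol to 31.8 kcal/mol: by -1.1 kcal/mol. Over 51 steps of the class, computed alike, that change has a median of -1.7 kcal/mol; its middle eight tenths run from -2.0 kcal/mol to -1.3 kcal/mol: this step lies over the upper end of that span. For a next step of this class computed alike: add the class's median to the barrier at M06-2X/def2-TZVP and allow for 0.4 kcal/mol: in eight of ten or more of these steps the sum lay that near the barrier at ωB97M-V/def2-TZVP. For this step the sum is 31.2 kcal/mol and the barrier at ωB97M-V/def2-TZVP 31.8 kcal/mol: 0.6 kcal/mol apart, outside the allowance; taken as it is, the barrier at M06-2X/def2-TZVP misses that at ωB97M-V/def2-TZVP by 1.1 kcal/mol; this step is one of the 51 steps counted.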